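The reactant `CC[C:3](=[O:9])/[C:8](=[C:6](/C)[O:4][SiH:7](C)C)C(F)F` carries a dimethylsilyl group on O4, and O4 stands on C6, which also bears a methyl group. C6 is double-bonded to C8, and C8 bears a difluoromethyl group. A single bond joins C8 to C3, a carbonyl carbon that bears an ethyl group and the oxygen O9. In the product `CC/[C:3]([O:9][SiH:7](C)C)=[C:8](/[C:6](C)=[O:4])C(F)F`, the silicon stands on O9. The silyl group therefore passes from one oxygen to the other: O9-Si7 forms and O4-Si7 breaks. In the same step, C3-C8 rises to a double bond and C6-O4 rises to a double bond, while O9-C3 drops to a single bond and C8-C6 drops to a single bond. The difluoromethyl group stays on C8. As drawn, the two sides differ in one respect: the carbonyl end bears the ethyl group in the reactant and the methyl group in the product.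

The saddle point and the minima on both sides were optimised at B3LYP-D3(BJ)/def2-SVP in the gas phase. Each other level discussed here is a single point on those optimised structures. Two questions are open. How high does the saddle point stand above the reactant, and does the migration cost or release energy? How far do these two numbers differ from level to level? Which level is right is a separate question, and this case leaves it open.

Unless something else is named, an energy here is an electronic energy at B3LYP-D3(BJ)/def2-SVP in the gas phase, and a barrier is counted from the reactant at its lowest located minimum. The migration has a 5.7 kcal/mol barrier in electronic energy above the reactant at its lowest located minimum at B3LYP-D3(BJ)/def2-SVP in the gas phase. The calculation assigns it a reaction energy of -0.2 kcal/mol in electronic energy between the separate, relaxed molecules of the two sides at B3LYP-D3(BJ)/def2-SVP in the gas phase.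

The first single point keeps the functional and the basis set and leaves out the dispersion term. Here the migration has a 6.1 kcal/mol barrier in electronic energy above the reactant at its lowest located minimum at B3LYP/def2-SVP//B3LYP-D3(BJ)/def2-SVP in the gas phase. The two sides are then separated by a reaction energy of 0.9 kcal/mol in electronic energy between the separate, relaxed molecules of the two sides at B3LYP/def2-SVP//B3LYP-D3(BJ)/def2-SVP in the gas phase. At B3LYP-D3(BJ)/def2-SVP, in electronic energy, the D3(BJ) dispersion term moves the barrier, counted from the reactant at its lowest located minimum, by 0.5 kcal/mol, which counts as about the same.

Another functional on the same basis set comes next. The migration now has a 6.2 kcal/mol barrier in electronic energy above the reactant at its lowest located minimum at ωB97X-D/def2-SVP//B3LYP-D3(BJ)/def2-SVP in the gas phase. For the overall step, the calculation yields a reaction energy of 0.0 kcal/mol in electronic energy between the separate, relaxed molecules of the two sides at ωB97X-D/def2-SVP//B3LYP-D3(BJ)/def2-SVP in the gas phase. In electronic energy in the gas phase, the change from B3LYP-D3(BJ)/def2-SVP to ωB97X-D/def2-SVP//B3LYP-D3(BJ)/def2-SVP moves the barrier, counted from the reactant at its lowest located minimum, by 0.6 kcal/mol, which counts as about the same.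

The third single point differs from the geometry's level in both functional and basis set. The migration there has a 6.8 kcal/mol barrier in electronic energy above the reactant at its lowest located minimum at M06-2X/6-31G(d)//B3LYP-D3(BJ)/def2-SVP in the gas phase. Its overall balance is a reaction energy of -0.1 kcal/mol in electronic energy between the separate, relaxed molecules of the two sides at M06-2X/6-31G(d)//B3LYP-D3(BJ)/def2-SVP in the gas phase. In electronic energy in the gas phase, the change from B3LYP-D3(BJ)/def2-SVP to M06-2X/6-31G(d)//B3LYP-D3(BJ)/def2-SVP raises the barrier, counted from the reactant at its lowest located minimum, by 1.1 kcal/mol.

The last single point returns to the functional of the geometry and changes the basis set alone. The computed step has a 7.9 kcal/mol barrier in electronic energy above the reactant at its lowest located minimum at B3LYP-D3(BJ)/def2-TZVP//B3LYP-D3(BJ)/def2-SVP in the gas phase. Its overall balance is a reaction energy of -0.1 kcal/mol in electronic energy between the separate, relaxed molecules of the two sides at B3LYP-D3(BJ)/def2-TZVP//B3LYP-D3(BJ)/def2-SVP in the gas phase. In electronic energy in the gas phase, the change from B3LYP-D3(BJ)/def2-SVP to B3LYP-D3(BJ)/def2-TZVP//B3LYP-D3(BJ)/def2-SVP raises the barrier, counted from the reactant at its lowest located minimum, by 2.2 kcal/mol.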